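For the step `CCO[C:2](/[CH:3]=[N:5]/C)=[C:7](\C)[CH3:1]>>CCO/[C:2](=[CH:3]/[NH:5]C)[C:7](C)=[CH2:1]`, which groups sit at the reacting atoms, which bonds are new on the product side, and which are gone? C2 bears an ethoxy group, N5 bears a methyl group, and C7 bears a methyl group beside the methyl carbon C1, while C3 carries a single hydrogen. The step drawn here, read from left to right, is a [1,5] sigmatropic shift of hydrogen from a methyl group, cis to the imine carbon and facing the lone pair of nitrogen, to the nitrogen of a 1-azadiene, giving a dienamine. The reactant is an open chain in which a carbon-carbon double bond, C2-C7, and an imine double bond, C3-N5, are joined through the single bond C2-C3. H1 is one of the three hydrogens on C1, and N5 carries no hydrogen. The product is also an open chain: a dienamine whose end carbon C1 is a methylene group and whose N5 is a secondary amine nitrogen. The five atoms C1, C7, C2, C3 and N5 make up the chain along which the hydrogen shift is drawn. H1-N5 is the new bond to hydrogen, and H1-C1 breaks. Within the chain, C1-C7 rises to a double bond and C2-C3 rises to a double bond. C2-C7 drops to a single bond, and C3-N5 drops to a single bond. A single level serves throughout, B3LYP-D3(BJ)/def2-SVP in the gas phase, for geometries and harmonic frequencies too; each reaction energy is the difference between the reactant and the product, each at its lowest located minimum: what the product side has, less what the reactant side has; in this class one molecule becomes another. This step's reaction energy: 6.0 kcal/mol in electronic energy, 7.0 kcal/mol with zero-point energy; the correction is +1.0 kcal/mol. With the count of molecules unchanged no vibration is won from free motion or lost to it; each vibration holds zero-point energy even at absolute zero, and the correction comes from how stiff the vibrations are on either side. Over all 14,077 computed steps in which one molecule becomes another, whatever their class, none larger than 26 non-hydrogen atoms, the correction has a median of 0.0 kcal/mol, and four in five lie between -0.9 kcal/mol and +1.8 kcal/mol; for any such step of a class not counted here the electronic reaction energy stands as the estimate; margin 1.8 kcal/mol. The 71 steps counted for this class have their median correction at +0.9 kcal/mol, and four in five of the corrections lie between +0.8 kcal/mol and +1.2 kcal/mol; the step told here stands inside that range. For a further step of the class: add 0.9 kcal/mol to its electronic reaction energy to obtain the one with zero-point energy; margin 0.3 kcal/mol (how far that range reaches from its median); it is the correction's spread that the margin measures: how accurate the reaction energy is at this level is another matter. On this step the coarser rule adds nothing: 6.0 kcal/mol against 7.0 kcal/mol computed, 1.0 kcal/mol apart, inside the coarser rule's margin of 1.8 kcal/mol. By the class's median, 6.0 kcal/mol plus 0.9 kcal/mol, the estimate for this step is 6.9 kcal/mol: a gap of 0.1 kcal/mol to the computed 7.0 kcal/mol, inside the class's margin of 0.3 kcal/mol; of the two the class's rule lands nearer.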